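`COC(=O)[CH:7]=[N+:1]=[N-:6].COC(C[C:8]#[CH:3])OC`

The diazo carbon C7 carries a hydrogen and a carbonyl group: methoxycarbonyl in `COC(=O)C=[N+]=[N-]`, acetyl in `CC(=O)C=[N+]=[N-]`. Its partner in both members is `[CH:3]#[C:8]CC(OC)OC`, whose terminal carbon C3 carries a hydrogen and whose internal carbon C8 carries a methylene chain ending in a carbon with two methoxy groups. Drawn for the methoxycarbonyl member, the reaction is `COC(=O)[CH:7]=[N+:1]=[N-:6].COC(C[C:8]#[CH:3])OC>>COC(=O)[C@@H:7]1[N:1]=[N:6][CH:3]=[C:8]1CC(OC)OC`. C7-C8 and N6-C3 form, and a ring of five atoms closes. The two members differ in the group on C7 alone, and that atom gains a bond.

What should this swap do to the barrier? The forecaster assumed that the alkyne would be close to neutral and that the electron-rich end of the diazo unit would donate into it. A ketone was thought to withdraw more strongly than an ester. The forecaster reasoned that the methoxy oxygen would push electron density back into the ester carbonyl. The forecaster expected the acetyl group to stabilise the reactant more, and that stabilisation would be partly given up as C7 pyramidalised. The ester should leave C7 more nucleophilic and should cost less on distortion. The forecaster concluded that the methoxycarbonyl member would have the lower barrier, and it guessed a size for the gap.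

Now the two barriers. Here the level is ωB97M-V/def2-TZVP//B3LYP-D3(BJ)/def2-SVP in the gas phase, energies are told in electronic energy and a barrier is measured from the separated molecules, save where something else is named. The blind forecast that the methoxycarbonyl member would have the lower barrier does not hold: the barrier in electronic energy above the separated molecules at ωB97M-V/def2-TZVP//B3LYP-D3(BJ)/def2-SVP in the gas phase for the methoxycarbonyl member, 18.9 kcal/mol, is higher than that for the acetyl member, 17.1 kcal/mol. Set side by side, the barrier in electronic energy above the separated molecules at ωB97M-V/def2-TZVP//B3LYP-D3(BJ)/def2-SVP in the gas phase of the methoxycarbonyl member lies 1.8 kcal/mol above that of the acetyl member. As for the size of that gap, the blind forecast of 1.5 kcal/mol for the gap by which the methoxycarbonyl member would lie below the other, both barriers taken in electronic energy above the separated molecules at ωB97M-V/def2-TZVP//B3LYP-D3(BJ)/def2-SVP in the gas phase, came out 3.3 kcal/mol too large.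

What do the two transition states look like? At each one the reacting atoms form a ring of five atoms, with the carbonyl group on C7 s-trans. The bond orders are of Wiberg's kind, in the IAO basis, at B3LYP-D3(BJ)/def2-SVP. The bond to ask about is C7-C8, at the atom carrying the changed group, and then N6-C3. The two members are about the same in the C7-C8 distance, the N6-C3 distance, the share of its change in bond order that C7-C8 has made and the share of its change in bond order that N6-C3 has made, all at the transition state. At the transition state of the acetyl member, C7-C8 and N6-C3 are about equally far along, and at the transition state of the methoxycarbonyl member, C7-C8 and N6-C3 are about equally far along. On the place of the saddle point along the path, the transition state is early in both members.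

Where does the step end? The reaction energy in electronic energy between the separate, relaxed molecules of the two sides at ωB97M-V/def2-TZVP//B3LYP-D3(BJ)/def2-SVP in the gas phase for the acetyl member, -50.8 kcal/mol, and that for the methoxycarbonyl member, -51.6 kcal/mol, are about the same.

One comparison of the barriers remains, taken where the geometries were optimised. The barrier in electronic energy above the separated molecules at B3LYP-D3(BJ)/def2-SVP in the gas phase for the methoxycarbonyl member, 14.0 kcal/mol, is higher than that for the acetyl member, 11.8 kcal/mol.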